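Which groups sit on or next to the reacting atoms? The step as drawn is `O=c1o[cH:5][cH:3][c:1](C(F)(F)F)[cH:2]1.CO[C:7]#[CH:9]>>CO[C:7]1=[CH:9][C@@H:5]2OC(=O)[C@H:2]1[C:1](C(F)(F)F)=[CH:3]2`.

As drawn, from left to right, this step is a Diels-Alder reaction of a 2-pyrone with an alkyne.

What is the ring on the left? The pyrone is a ring of six atoms, five carbons and one oxygen, and a carbonyl carbon bound to that ring oxygen makes it a cyclic ester. The other four ring carbons run in the order C2, C1, C3, C5.

What sits at the reacting atoms? On the pyrone they are C2 and C5, the two ends of that stretch, and each holds one hydrogen. C2 stands next to the carbonyl carbon, and its neighbour C1 bears the trifluoromethyl group. C5 stands next to the ring oxygen. On the alkyne, C7 bears a methoxy group and C9 a hydrogen.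

Which bonds are new, and which are gone? Two bonds form. C2-C7 joins the carbon beside the carbonyl to the alkyne carbon with the methoxy group, and C5-C9 joins the carbon beside the ring oxygen to the alkyne carbon with the hydrogen. No bond is gone outright. C1-C3 rises to a double bond, C2-C1 and C3-C5 each drop to a single bond, and C7-C9 drops from a triple to a double bond.

What stands on the right? It is one bicyclic molecule with C2 and C5 as its bridgeheads, both drawn as stereocentres. Three bridges of two atoms link them: C7 and C9, C1 and C3, and the ester's carbonyl carbon with its oxygen.

The two reaction energies told here are taken between the separate, relaxed molecules of the two sides, as the product side's energy less the reactant side's; the level is B3LYP-D3(BJ)/def2-SVP in the gas phase, for geometries and harmonic frequencies too; in this class two molecules become one; free energies are for ideal gases at 298.15 K, each species at 1 atm. This step's reaction energy is -50.1 kcal/mol in electronic energy and -31.4 kcal/mol in free energy: a correction of +18.7 kcal/mol. Two molecules end as one, so free motion has turned into vibration: the entropy term alone comes to +15.4 kcal/mol; beside the entropy term stands +3.3 kcal/mol of zero-point energy and thermal enthalpy. Taking every class together, over 22,021 computed steps in which two molecules become one, none larger than 28 non-hydrogen atoms, the median of the corrections is +18.1 kcal/mol and four in five fall between +16.1 kcal/mol and +19.7 kcal/mol; where no class is known, add 18.1 kcal/mol to the electronic reaction energy and keep a margin of 2.0 kcal/mol. The margin is too narrow for some kinds of joining, though, whose correction is only about 15 kcal/mol. Counting this class alone, 389 steps give a median correction of +18.1 kcal/mol, four in five between +16.6 kcal/mol and +18.9 kcal/mol; this step lies inside that range. The reaction energy in free energy of a further step of this class is estimated by its electronic reaction energy plus 18.1 kcal/mol, the margin being 1.5 kcal/mol, as far as that range reaches from the median; a margin here is on the correction alone, not on the reaction energy's own accuracy. For this step the coarser estimate is -32.0 kcal/mol, the computed value -31.4 kcal/mol: 0.6 kcal/mol away, inside the coarser rule's margin of 2.0 kcal/mol. The class's rule on this step: -50.1 kcal/mol plus 18.1 kcal/mol gives -32.0 kcal/mol, 0.6 kcal/mol from the computed -31.4 kcal/mol, inside the class's margin of 1.5 kcal/mol; the two estimates are equally close.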